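`CC(=O)[N-:5]/[N+:7](C)=[N:2]/C(F)(F)F.Cl[C:4]#[CH:9]>>CC(=O)[N:5]1[N:7](C)[N:2](C(F)(F)F)[CH:9]=[C:4]1Cl`

`CC(=O)[N-:5]/[N+:7](C)=[N:2]/C(F)(F)F.C[C:4]#[CH:9]>>CC(=O)[N:5]1[N:7](C)[N:2](C(F)(F)F)[CH:9]=[C:4]1C`

Taken from left to right as drawn, the one reaction is a 1,3-dipolar cycloaddition of an azimine to an alkyne and so is the other.

Constant across the chloro member and the methyl member: the azimine on the left-hand side, a chain of three nitrogens, N5, N7 and N2. N5 carries the acetyl group and the formal negative charge. N7 carries a methyl group and the formal positive charge, and it is drawn double-bonded to N2. N2 carries the trifluoromethyl group. The partner on the left-hand side is a terminal alkyne, C4 triple-bonded to C9, with a hydrogen on C9. The right-hand side is one neutral molecule in each member, a five-membered ring running N5, N7, N2, C9, C4. New on that side: the bonds N2-C9 and N5-C4, the same two in both members. No drawn connection is gone; N2-N7 drops to a single bond and C9-C4 drops to a double bond. The formal charges on N5 and N7 disappear. The one changed group is the substituent on C4: a chlorine atom in the chloro member, a methyl group in the methyl member. It stands directly on C4, an atom whose bonds change: on an alkyne carbon on the left-hand side, on a ring carbon bonded to N5 on the right-hand side.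

Lower means more negative or less positive, and a lower member is named only where the two differ by more than 1.0 kcal/mol; for both members the reaction energy is taken between the separate, relaxed molecules of the two sides, right-hand side less left-hand side; the four reaction energies are electronic energies, computed for the gas phase; structures are not part of the comparison: reactants and products are those optimised at B3LYP-D3(BJ)/def2-SVP for both levels.

At B3LYP-D3(BJ)/def2-SVP, -65.5 kcal/mol is computed as the reaction energy of the chloro member, -67.6 kcal/mol as that of the methyl member: the methyl member is lower in reaction energy by 2.1 kcal/mol.

For the reaction energy at ωB97M-V/def2-TZVP the calculation returns -64.3 kcal/mol for the chloro member and -66.3 kcal/mol for the methyl member: a difference of 2.0 kcal/mol, and the methyl member lies lower.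

The difference, the methyl member's reaction energy less the chloro member's, is what a formal exchange would cost or give: the methyl member's reaction forwards together with the chloro member's backwards.

Between B3LYP-D3(BJ)/def2-SVP and ωB97M-V/def2-TZVP the shifts in reaction energy are +1.2 kcal/mol for the chloro member, +1.3 kcal/mol for the methyl member; with its sign, the difference is -2.1 kcal/mol before and -2.0 kcal/mol after the change, 0.1 kcal/mol apart.

Within the class (570 counted pairs from 377 reactions), a reaction energy shifts by 1.6 kcal/mol in the median, a difference by 1.1 kcal/mol (sizes only); eight in ten differences change by 2.0 kcal/mol at most; 447 pairs can be ranked at B3LYP-D3(BJ)/def2-SVP, and at ωB97M-V/def2-TZVP the ranking is unchanged in 417, reversed in 1 and lost, as too close, in 29; this pair was itself counted.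

In the case of one more pair from this class, the difference at B3LYP-D3(BJ)/def2-SVP is kept as the estimate at ωB97M-V/def2-TZVP, with 2.0 kcal/mol either way covering eight cases out of ten; the lower member stays the lower in 417 of 447 pairs that can be ranked; the 1.1 kcal/mol of a difference compares with 1.6 kcal/mol for a reaction energy on its own: larger, though not double; the 2.0 kcal/mol reflects how the differences scatter, not how accurate either level is.

In this pair the difference changes by 0.1 kcal/mol, within the rule's 2.0 kcal/mol; the ranking is the same both times: the methyl member lies lower at B3LYP-D3(BJ)/def2-SVP and at ωB97M-V/def2-TZVP.

How often such an estimate holds was counted on some computed cases of the class; for further cases it may hold less often.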